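`CC(=O)[C:4]#[N+:3][O-:6].CC[C:7]#[C:9]C(=O)OC`

Note to self, groups at the reacting atoms as drawn: an acetyl group on C4, an ethyl group on C7 and a methyl ester group on C9, in this reaction: `CC(=O)[C:4]#[N+:3][O-:6].CC[C:7]#[C:9]C(=O)OC>>CC[c:7]1[c:4](C(C)=O)[n:3][o:6][c:9]1C(=O)OC`.

As drawn, from left to right, this step is a 1,3-dipolar cycloaddition of a nitrile oxide to an alkyne.

The left partner, `CC(=O)[C:4]#[N+:3][O-:6]`, carries its reacting atoms in a chain, C4 to N3 to O6, with a triple bond C4-N3, a formal plus charge on N3 and a formal minus charge on O6. The right partner, `CC[C:7]#[C:9]C(=O)OC`, is an internal alkyne with its triple bond at C7-C9, and neither alkyne carbon bears a hydrogen. The product, `CC[c:7]1[c:4](C(C)=O)[n:3][o:6][c:9]1C(=O)OC`, is a neutral isoxazole, a five-membered ring that runs C4, N3, O6, C9, C7 and back to C4. Both formal charges are gone on this side. The new bonds are two: C4-C7 joins the acetyl-bearing carbon to the ethyl-bearing alkyne carbon, and O6-C9 joins the oxygen to the ester-bearing alkyne carbon. In a Kekulé drawing of the ring, C4-N3 and C7-C9 are double bonds, so both triple bonds of the left side are gone.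

Everything here is at B3LYP-D3(BJ)/def2-SVP in the gas phase, the geometries and harmonic frequencies too; in this class two molecules become one; the two reaction energies told here are taken between the separate, relaxed molecules of the two sides, as the product side's energy less the reactant side's; 298.15 K, every species an ideal gas at 1 atm. The electronic reaction energy of this step, -85.1 kcal/mol, becomes -64.7 kcal/mol in free energy: the correction amounts to +20.4 kcal/mol. By itself the entropy term is +17.3 kcal/mol: of two molecules' translation and rotation only one molecule's is left in the product; beside the entropy term stands +3.1 kcal/mol of zero-point energy and thermal enthalpy. For the 22,021 computed steps of whatever class in which two molecules become one, the largest with 28 non-hydrogen atoms, the correction has a median of +18.1 kcal/mol, and four in five lie between +16.1 kcal/mol and +19.7 kcal/mol; where no class is known, add 18.1 kcal/mol to the electronic reaction energy and keep a margin of 2.0 kcal/mol. That margin comes from the classes counted, most of them cycloadditions, and does not hold for every class: many steps that join two molecules add only about 15 kcal/mol. Narrowed to this class (231 counted steps) the median correction is +18.6 kcal/mol and four in five fall between +17.1 kcal/mol and +20.4 kcal/mol; this step's own correction lies at the upper end of that range. On a further step of the class the estimate of the reaction energy in free energy is its electronic reaction energy plus 18.6 kcal/mol, give or take 1.8 kcal/mol, as far as that range reaches from the median; neither margin says how accurate a reaction energy is at this level: each measures the spread of the correction. The coarser rule, worked on this step, gives -67.0 kcal/mol where the calculation has -64.7 kcal/mol: 2.3 kcal/mol apart, outside the coarser rule's margin of 2.0 kcal/mol. By the class's rule the estimate is -85.1 kcal/mol plus 18.6 kcal/mol, or -66.5 kcal/mol: a gap of 1.8 kcal/mol to the computed -64.7 kcal/mol, inside that rule's margin of 1.8 kcal/mol; on this step the class's rule is the closer of the two.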